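`C/[C:1]([N:8]=[N+:2]=[N-:3])=[N:6]\c1ccc(-c2cc(F)cc(F)c2)cc1`

Let's start with what sits on the reacting atoms. C1 carries a methyl group, the azide chain through N8, and a double bond to N6. N6 bears a benzene ring, and para on that ring stands a second benzene ring with two fluorine atoms. At the far end of the chain, N3 has the formal negative charge and N2 the formal positive one.

Drawn in full, the step is `C/[C:1]([N:8]=[N+:2]=[N-:3])=[N:6]\c1ccc(-c2cc(F)cc(F)c2)cc1>>C[c:1]1[n:8][n:2][n:3][n:6]1-c1ccc(-c2cc(F)cc(F)c2)cc1`. The step drawn here, read from left to right, is an azide-tetrazole ring closure. N6-N3 forms, and C1, N8, N2, N3 and N6 close into a ring of five atoms.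

We have one saddle point and the minima on both sides of it, all optimised at B3LYP-D3(BJ)/def2-SVP. Every other level we write up here is a single point on those geometries. How high is the barrier at each level? How far does the number differ from one level to the next? One convention for the board: unless something else is named, an energy here is an electronic energy at B3LYP-D3(BJ)/def2-SVP in the gas phase, and a barrier is counted from the minimum at the reactant end of the path.

We take the shifts before the barriers. Start with a change of basis set alone: going from B3LYP-D3(BJ)/def2-SVP to B3LYP-D3(BJ)/def2-TZVP//B3LYP-D3(BJ)/def2-SVP, in electronic energy in the gas phase, moves the barrier, counted from the minimum at the reactant end of the path, by 0.4 kcal/mol, which counts as about the same. Next on the board, going from B3LYP-D3(BJ)/def2-SVP to M06-2X/6-31G(d)//B3LYP-D3(BJ)/def2-SVP, in electronic energy in the gas phase, raises the barrier, counted from the minimum at the reactant end of the path, by 1.4 kcal/mol. The same method with another basis set comes now: going from B3LYP-D3(BJ)/def2-SVP to M06-2X/def2-TZVP//B3LYP-D3(BJ)/def2-SVP, in electronic energy in the gas phase, raises the barrier, counted from the minimum at the reactant end of the path, by 3.7 kcal/mol. Then we turn to two levels that keep the basis set we started from. Going from B3LYP-D3(BJ)/def2-SVP to PBE0-D3(BJ)/def2-SVP//B3LYP-D3(BJ)/def2-SVP, in electronic energy in the gas phase, moves the barrier, counted from the minimum at the reactant end of the path, by 0.7 kcal/mol, which counts as about the same. And going from B3LYP-D3(BJ)/def2-SVP to ωB97X-D/def2-SVP//B3LYP-D3(BJ)/def2-SVP, in electronic energy in the gas phase, raises the barrier, counted from the minimum at the reactant end of the path, by 1.6 kcal/mol.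

Now the barriers themselves, in the same order. On the geometries optimised at B3LYP-D3(BJ)/def2-SVP, the saddle point's and those of the minima on both sides, the barrier in electronic energy above the minimum at the reactant end of the path in the gas phase comes to 14.3 kcal/mol at B3LYP-D3(BJ)/def2-SVP, 14.8 kcal/mol at B3LYP-D3(BJ)/def2-TZVP, 15.7 kcal/mol at M06-2X/6-31G(d), 18.0 kcal/mol at M06-2X/def2-TZVP, 15.0 kcal/mol at PBE0-D3(BJ)/def2-SVP and 15.9 kcal/mol at ωB97X-D/def2-SVP.

What about the two ends of the path, product minimum against reactant minimum? The calculation gives a -11.2 kcal/mol reaction energy in electronic energy between the minima at the two ends of the path at B3LYP-D3(BJ)/def2-SVP in the gas phase. Taking the levels in the same order, we write down a -10.1 kcal/mol reaction energy in electronic energy between the minima at the two ends of the path at B3LYP-D3(BJ)/def2-TZVP//B3LYP-D3(BJ)/def2-SVP in the gas phase and a -18.6 kcal/mol reaction energy in electronic energy between the minima at the two ends of the path at M06-2X/6-31G(d)//B3LYP-D3(BJ)/def2-SVP in the gas phase. The remaining three levels give a -14.5 kcal/mol reaction energy in electronic energy between the minima at the two ends of the path at M06-2X/def2-TZVP//B3LYP-D3(BJ)/def2-SVP in the gas phase, a -15.6 kcal/mol reaction energy in electronic energy between the minima at the two ends of the path at PBE0-D3(BJ)/def2-SVP//B3LYP-D3(BJ)/def2-SVP in the gas phase and a -16.4 kcal/mol reaction energy in electronic energy between the minima at the two ends of the path at ωB97X-D/def2-SVP//B3LYP-D3(BJ)/def2-SVP in the gas phase.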